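I start from the drawing. I write the step down: `C[Si](C)(C)[C:9]([N-:10][N+:1]#[C:7]C)=[C:5](C)[CH3:3]>>C[Si](C)(C)/[C:9](=[N:10]/[N:1]=[CH:7]/C)[C:5](C)=[CH2:3]`

On the left, C9 carries a trimethylsilyl group and is bonded to N10. C9 is also double-bonded to C5. C5 carries two methyl groups, and one of them is C3, which holds H3. At the other end of the chain, C7 carries a methyl group and is triple-bonded to N1. N1 bears the formal positive charge and N10 the formal negative one. In the product, H3-C7 is a new bond and H3-C3 is lost. As drawn, C3-C5 rises to a double bond, C9-N10 rises to a double bond, N1-C7 drops to a double bond and C5-C9 drops to a single bond.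

The step drawn here, read from left to right, is a [1,6] shift of hydrogen from a methyl group, cis to the dipole on the far carbon of the vinyl group, to the nitrile carbon of an N-vinyl nitrile imine, giving an azine. This shift is one of two rival steps of this nitrile imine, and this calculation does not show it to beat the other, ring closure to a 4H-pyrazole.

How high is the saddle point of this shift? And what exactly do I mean by the barrier? I fix the convention now: the level is ωB97M-V/def2-TZVP//B3LYP-D3(BJ)/def2-SVP in the gas phase, the energies are given in electronic energy and a barrier is counted from the reactant at its lowest located minimum, unless something else is named.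

The calculation assigns this step a barrier of 22.3 kcal/mol above the reactant at its lowest located minimum, in electronic energy at ωB97M-V/def2-TZVP//B3LYP-D3(BJ)/def2-SVP in the gas phase.

Next I keep the saddle point and change the kind of energy. I add zero-point energy, and the step has a barrier of 19.2 kcal/mol above the reactant at its lowest located minimum, in electronic energy with zero-point energy at ωB97M-V/def2-TZVP//B3LYP-D3(BJ)/def2-SVP in the gas phase. I move on to enthalpy, where the step has a barrier of 18.5 kcal/mol above the reactant at its lowest located minimum, in enthalpy at ωB97M-V/def2-TZVP//B3LYP-D3(BJ)/def2-SVP in the gas phase.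

The next quantity, the activation term that enters a rate constant, is the cost of reaching the saddle point at a given temperature and pressure with every thermal motion counted.

I take the harmonic treatment, and the step shows a barrier of 20.4 kcal/mol above the reactant at its lowest located minimum, in free energy (harmonic, 1 atm) at ωB97M-V/def2-TZVP//B3LYP-D3(BJ)/def2-SVP in the gas phase. With the low modes treated after Grimme, I find a barrier of 20.0 kcal/mol above the reactant at its lowest located minimum, in free energy (low modes after Grimme, 1 atm) at ωB97M-V/def2-TZVP//B3LYP-D3(BJ)/def2-SVP in the gas phase. Then I change the standard state. The harmonic treatment now shows a barrier of 20.4 kcal/mol above the reactant at its lowest located minimum, in free energy (harmonic, 1 M) at ωB97M-V/def2-TZVP//B3LYP-D3(BJ)/def2-SVP in the gas phase. The Grimme treatment shows a barrier of 20.0 kcal/mol above the reactant at its lowest located minimum, in free energy (low modes after Grimme, 1 M) at ωB97M-V/def2-TZVP//B3LYP-D3(BJ)/def2-SVP in the gas phase.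

Now I hold the geometries and change the level. With the saddle point and the minima on both sides kept as optimised at B3LYP-D3(BJ)/def2-SVP, the barrier in electronic energy above the reactant at its lowest located minimum in the gas phase comes to 21.2 kcal/mol at B3LYP-D3(BJ)/def2-SVP, 20.9 kcal/mol at B3LYP-D3(BJ)/6-31G(d), 21.8 kcal/mol at B3LYP-D3(BJ)/def2-TZVP, 20.3 kcal/mol at PBE0-D3(BJ)/def2-TZVP and 22.3 kcal/mol at ωB97M-V/def2-TZVP.

I take the shifts one at a time, each against the level of the geometry. In electronic energy in the gas phase, the change from B3LYP-D3(BJ)/def2-SVP to B3LYP-D3(BJ)/6-31G(d)//B3LYP-D3(BJ)/def2-SVP moves the barrier, counted from the reactant at its lowest located minimum, by 0.3 kcal/mol: the two values count as about the same. In electronic energy in the gas phase, the change from B3LYP-D3(BJ)/def2-SVP to B3LYP-D3(BJ)/def2-TZVP//B3LYP-D3(BJ)/def2-SVP moves the barrier, counted from the reactant at its lowest located minimum, by 0.6 kcal/mol: the two values count as about the same. In electronic energy in the gas phase, the change from B3LYP-D3(BJ)/def2-SVP to PBE0-D3(BJ)/def2-TZVP//B3LYP-D3(BJ)/def2-SVP moves the barrier, counted from the reactant at its lowest located minimum, by 0.9 kcal/mol: the two values count as about the same.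

Where does the step lead? The shift has a -24.1 kcal/mol reaction energy between the minima at the two ends of the path, in electronic energy at B3LYP-D3(BJ)/def2-SVP in the gas phase. It also has a -30.1 kcal/mol reaction energy between the minima at the two ends of the path, in electronic energy at ωB97M-V/def2-TZVP//B3LYP-D3(BJ)/def2-SVP in the gas phase.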